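Two bonds have to break in `CCO[C:6]1=[C:5](C(F)(F)F)[N:3](C)[C:8](=[O:7])[C:9]1=O>>CCO[C:6](/[C:5](C(F)(F)F)=[N:3]/C)=[C:9]=O.[C-:8]#[O+:7]`, N3-C8 and C8-C9, and none forms as drawn. The step drawn here, read from left to right, is a loss of carbon monoxide from a pyrrole-2,3-dione to an imidoylketene.

What happens to the rest of the molecule? The drawn reactant is a ring of five atoms. N3 carries a methyl group, C5 the trifluoromethyl group and C6 the ethoxy group, while C8 and C9 are two neighbouring carbonyl carbons. With N3-C8 and C8-C9 broken, C8 departs with O7 as carbon monoxide. What remains is the open chain `CCO[C:6](=[C:9]=O)/[C:5](=[N:3]/C)C(F)(F)F`. In it, N3-C5 rises to a double bond, C6-C5 drops to a single bond and C9-C6 rises to a double bond, while in the carbon monoxide C8-O7 rises to a triple bond.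

Where were the structures of this path found? The saddle point and the minima on both sides were optimised at B3LYP-D3(BJ)/def2-SVP, and every other level here is a single point on those structures. Two questions stay open: how high is the barrier at each level, and how far does each level stand from the geometry's own?

The level of the geometry comes first. For the numbers that follow, energies are given in electronic energy at B3LYP-D3(BJ)/def2-SVP in the gas phase and a barrier is counted from the reactant at its lowest located minimum, unless something else is named. The climb from the ring to the saddle point comes out as a barrier of 52.9 kcal/mol at B3LYP-D3(BJ)/def2-SVP in the gas phase, in electronic energy, above the reactant at its lowest located minimum.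

What do the single points give for the same climb? The first yields a barrier of 61.7 kcal/mol at PBE0-D3(BJ)/def2-SVP//B3LYP-D3(BJ)/def2-SVP in the gas phase, in electronic energy, above the reactant at its lowest located minimum. The second yields a barrier of 50.0 kcal/mol at M06-2X/def2-TZVP//B3LYP-D3(BJ)/def2-SVP in the gas phase, in electronic energy, above the reactant at its lowest located minimum. The third yields a barrier of 50.2 kcal/mol at ωB97M-V/def2-TZVP//B3LYP-D3(BJ)/def2-SVP in the gas phase, in electronic energy, above the reactant at its lowest located minimum.

What separates the two sides of the step, the ring on the left and the two molecules on the right? The geometry's own level assigns the step a 46.1 kcal/mol reaction energy at B3LYP-D3(BJ)/def2-SVP in the gas phase, in electronic energy, between the separate, relaxed molecules of the two sides. The first single point assigns it a 55.1 kcal/mol reaction energy at PBE0-D3(BJ)/def2-SVP//B3LYP-D3(BJ)/def2-SVP in the gas phase, in electronic energy, between the separate, relaxed molecules of the two sides. Next comes a 34.5 kcal/mol reaction energy at M06-2X/def2-TZVP//B3LYP-D3(BJ)/def2-SVP in the gas phase, in electronic energy, between the separate, relaxed molecules of the two sides, and the third single point gives a 35.2 kcal/mol reaction energy at ωB97M-V/def2-TZVP//B3LYP-D3(BJ)/def2-SVP in the gas phase, in electronic energy, between the separate, relaxed molecules of the two sides.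

How far does each single point stand from the geometry's own barrier? For the first, from B3LYP-D3(BJ)/def2-SVP to PBE0-D3(BJ)/def2-SVP//B3LYP-D3(BJ)/def2-SVP the barrier, counted from the reactant at its lowest located minimum, rises by 8.8 kcal/mol; both barriers are in electronic energy in the gas phase. Turning to the second, from B3LYP-D3(BJ)/def2-SVP to M06-2X/def2-TZVP//B3LYP-D3(BJ)/def2-SVP the barrier, counted from the reactant at its lowest located minimum, falls by 2.9 kcal/mol; both barriers are in electronic energy in the gas phase. For the third, from B3LYP-D3(BJ)/def2-SVP to ωB97M-V/def2-TZVP//B3LYP-D3(BJ)/def2-SVP the barrier, counted from the reactant at its lowest located minimum, falls by 2.7 kcal/mol; both barriers are in electronic energy in the gas phase.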